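The diene `Br/[CH:1]=[CH:2]/[CH:9]=[CH2:5]` and the dienophile `O=C[C:6](F)=[CH2:8]` each have one substituted end. Bromine sits on C1, one end of the diene, next to C2; the other end, C5, is a methylene end joined to C9. In the dienophile, C6 bears both fluorine and the formyl group, while C8 is a methylene end.

Two pairings of these ends are possible. On the meta paths, drawn as `Br/[CH:1]=[CH:2]/[CH:9]=[CH2:5].O=C[C:6](F)=[CH2:8]>>O=C[C@@:6]1(F)[CH2:5][CH:9]=[CH:2][C@H:1](Br)[CH2:8]1`, C5-C6 and C1-C8 form. On the ortho paths, drawn as `Br/[CH:1]=[CH:2]/[CH:9]=[CH2:5].O=C[C:6](F)=[CH2:8]>>O=C[C@:6]1(F)[C@H:1](Br)[CH:2]=[CH:9][CH2:5][CH2:8]1`, C5-C8 and C1-C6 form. Each pairing has an endo and an exo path, with the formyl group pointing towards the diene's two inner carbons in the endo case and away from them in the exo case. The exo meta path leads to `O=C[C@@:6]1(F)[CH2:5][CH:9]=[CH:2][C@H:1](Br)[CH2:8]1`, the endo meta path to `O=C[C@@:6]1(F)[CH2:5][CH:9]=[CH:2][C@@H:1](Br)[CH2:8]1`, the endo ortho path to `O=C[C@@:6]1(F)[CH2:8][CH2:5][CH:9]=[CH:2][C@H:1]1Br` and the exo ortho path to `O=C[C@:6]1(F)[CH2:8][CH2:5][CH:9]=[CH:2][C@H:1]1Br`. On every path C2-C1, C5-C9 and C6-C8 drop to a single bond and C9-C2 rises to a double bond, and the reacting atoms form a ring of six atoms at the transition state.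

The forecaster reasoned that the formyl group would leave the dienophile poor in electrons, with the larger orbital lobe on C8. It reasoned that the bromine on C1 would act as a weak lone-pair donor and would raise the reactivity of C5. The forecaster judged that pairing C5 with C8 would be the electronic match. The forecaster expected a cost from joining C1 to C6, with C6 becoming a quaternary center. The forecaster argued that the polarity match should still outweigh that cost and that both ortho paths should lie below both meta paths. The forecaster reasoned that the carbonyl of an endo formyl group would interact with the developing pi system at C2 and C9 and would lower the barrier. The forecaster expected an endo preference in both regiochemical series.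

Unless something else is named, barriers are counted from the separated molecules and given in electronic energy, in the gas phase, at ωB97M-V/def2-TZVP//B3LYP-D3(BJ)/def2-SVP. The blind forecast that the barriers would rise in the order the endo ortho path, the exo ortho path, the endo meta path and the exo meta path stays open: the calculation does not settle it: in rising order of the barrier in electronic energy above the separated molecules at ωB97M-V/def2-TZVP//B3LYP-D3(BJ)/def2-SVP in the gas phase: the endo ortho path, 17.5 kcal/mol, and the endo meta path, 17.9 kcal/mol, and the exo meta path, 18.1 kcal/mol, and the exo ortho path, 18.1 kcal/mol, about the same.

Within the endo pair, the barrier in electronic energy above the separated molecules at ωB97M-V/def2-TZVP//B3LYP-D3(BJ)/def2-SVP in the gas phase of the endo meta path and that of the endo ortho path lie 0.4 kcal/mol apart, which counts as about the same, and the endo ortho path and the endo meta path lie too close to name a winner. The whole series spans a range of 0.6 kcal/mol between the lowest and the highest value of the barrier in electronic energy above the separated molecules at ωB97M-V/def2-TZVP//B3LYP-D3(BJ)/def2-SVP in the gas phase in the series.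

What do the four transition states look like? The bond orders are of Wiberg's kind, in the IAO basis and the charges are IAO charges, at B3LYP-D3(BJ)/def2-SVP. In the calculation, the transition state is early in all four paths. On the meta side, the two forming bonds have made 34% of their change in bond order on average at the transition state of the exo meta path, and the two forming bonds have made 33% of their change in bond order on average at the transition state of the endo meta path. On the ortho side, the two forming bonds have made 33% of their change in bond order on average at the transition state of the endo ortho path, and the two forming bonds have made 34% of their change in bond order on average at the transition state of the exo ortho path.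

How evenly do the two new bonds form? In rising order of the synchronicity at the transition state: the endo ortho path, 0.49; the exo ortho path, 0.55; the endo meta path, 0.71, and the exo meta path, 0.73, about the same. Within the ortho pair, at the transition state of the endo ortho path, C1-C6 is less advanced than C5-C8, and at the transition state of the exo ortho path, C5-C8 is further along than C1-C6. Within the meta pair, at the transition state of the exo meta path, C5-C6 is less advanced than C1-C8, and at the transition state of the endo meta path, C5-C6 is less advanced than C1-C8.

Turning to the carbon that bears bromine, in rising order of the charge on C1 at the transition state: the endo ortho path, -0.20 e, and the exo ortho path, -0.20 e, about the same; the endo meta path, -0.16 e, and the exo meta path, -0.16 e, about the same. The carbon that bears fluorine carries a charge of 0.23 e on C6 at the transition state of the endo ortho path and a charge of 0.24 e on C6 at the transition state of the exo meta path.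

Then come the products. The meta side shows a reaction energy of -49.2 kcal/mol in electronic energy between the separate, relaxed molecules of the two sides at ωB97M-V/def2-TZVP//B3LYP-D3(BJ)/def2-SVP in the gas phase on the exo meta path and a reaction energy of -50.2 kcal/mol in electronic energy between the separate, relaxed molecules of the two sides at ωB97M-V/def2-TZVP//B3LYP-D3(BJ)/def2-SVP in the gas phase on the endo meta path. The ortho side shows a reaction energy of -48.2 kcal/mol in electronic energy between the separate, relaxed molecules of the two sides at ωB97M-V/def2-TZVP//B3LYP-D3(BJ)/def2-SVP in the gas phase on the endo ortho path and a reaction energy of -48.6 kcal/mol in electronic energy between the separate, relaxed molecules of the two sides at ωB97M-V/def2-TZVP//B3LYP-D3(BJ)/def2-SVP in the gas phase on the exo ortho path.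

The same transition states also come with a barrier of 9.1 kcal/mol in electronic energy above the separated molecules at B3LYP-D3(BJ)/def2-SVP in the gas phase on the endo ortho path and a barrier of 10.2 kcal/mol in electronic energy above the separated molecules at B3LYP-D3(BJ)/def2-SVP in the gas phase on the exo ortho path. Beside these stand a barrier of 10.8 kcal/mol in electronic energy above the separated molecules at B3LYP-D3(BJ)/def2-SVP in the gas phase on the endo meta path and a barrier of 11.5 kcal/mol in electronic energy above the separated molecules at B3LYP-D3(BJ)/def2-SVP in the gas phase on the exo meta path.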